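Start with what the forecaster could see, and what it could not. Put yourself in its seat: you have the structures and the list of bonds that change, and you have no number from the calculation. Here is the reaction as drawn: `c1c(ccc(c1)O)C(N[C@H]1[C@@H](CCCOC1)OC(c1cc(O)c(C([C@H]2[CH:9][CH:7]=[CH:4]C=C2O)=O)cc1)=O)=O.C([CH:2]=[CH2:8])#N>>c1c(ccc(c1)C(=O)N[C@@H]1COCCC[C@H]1OC(c1cc(c(C(=O)[C@@H]2C(O)=C[CH:4]=[CH:7][C@H:9]2[CH2:8][CH:2]C#N)cc1)O)=O)O`. What happens here is an addition of a carbon radical to an alkene that carries an acceptor group.

What can you read off? The substrate is a large molecule, but the part that reacts is one six-membered ring. That ring holds a hydroxyl group on a double bond and a carbon bearing the ketone group. Next to that carbon sits C9, drawn as the radical carbon beside the C4-C7 double bond. The acrylonitrile carries the cyano group on C2, and C8 is its methylene end. In the product C9-C8 forms, C8-C2 falls to a single bond, and the radical carbon is C2, beside the cyano group.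

How high should the barrier be? The forecaster pictured the unpaired electron spread from C9 across the ring's double bonds. It reasoned that the enol hydroxyl group would add slightly to that stabilisation. It expected C9 to attack C8 because that would give a radical stabilised by the cyano group. The forecaster thought that polar effects should lower the barrier somewhat. The forecaster argued that the new bond would sacrifice the extended delocalisation, and that the step should have less driving force than addition by a simple alkyl radical. It assumed that some entropy would be lost on tightening to the transition state.

And how long should the forming bond be at the transition state? The forecaster reasoned that the weak driving force would make the transition state somewhat later than for reactive radicals. It expected the forming bond to stay long even so.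

Now open the calculation. Throughout, gas-phase free energy (298 K, 1 atm, low modes after Grimme) is meant, measured from the complex of the two partners. The neural network potential OrbMol v2 gave the energies and coordinates.

How high is the climb? The calculation returns a barrier of 14.4 kcal/mol. The blind forecast of 17.0 kcal/mol for the barrier proved 2.6 kcal/mol too high. Next comes a reaction energy of -3.6 kcal/mol, from the first minimum to the last. Only one starting conformer and arrangement of the partners was followed.

Now the geometry. Three bonds beside the new one deserve your eye: C8-C2 in the alkene, and C7-C9 and C4-C7 in the ring. You meet them as C8-C2 at 1.33 Å at the start of the path, C7-C9 at 1.35 Å at the path's reactant end and C4-C7 at 1.42 Å at the start of the path. Turn to the other side of the reaction, where you read C8-C2 at 1.49 Å at the end of the path, C7-C9 at 1.51 Å at the path's end and C4-C7 at 1.33 Å at the path's product end. The new bond appears there as C9-C8 at 1.56 Å at the end of the path.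

What does the transition state look like? Its three neighbouring bonds show a C8-C2 distance of 1.38 Å at the saddle, C7-C9 at 1.42 Å in the transition structure and C4-C7 at 1.36 Å at the saddle. The forming bond stands as C9-C8 at 2.11 Å at the transition state. The guess of 2.19 Å for C9-C8 proved 0.08 Å too long. The potential imitates ωB97M-V/def2-TZVPD. A hydrogen bond that is not drawn joins a hydroxyl hydrogen of the substrate to a nitrile nitrogen of the acrylonitrile at all three points.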